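A: Read the two structures as drawn. The 2-pyridyl member is `CO[C:1]([O:8][C@@H:3](c1ccccn1)[CH:6]=[CH2:7])=[CH2:5]` and the ethoxy member is `CCO[C@H:3]([CH:6]=[CH2:7])[O:8][C:1](OC)=[CH2:5]`. In both, O8 joins C3 to C1. C1 also carries a methoxy group and the methylene end C5, and C3 carries the vinyl unit of C6 and C7. The one difference is the third group on C3: a 2-pyridyl ring in one member, an ethoxy group in the other.

B: What happens to these atoms?

A: For the 2-pyridyl member the step is `CO[C:1]([O:8][C@@H:3](c1ccccn1)[CH:6]=[CH2:7])=[CH2:5]>>CO[C:1](=[O:8])[CH2:5][CH2:7]/[CH:6]=[CH:3]/c1ccccn1`. C5-C7 forms and O8-C3 breaks, while C1-O8 and C3-C6 rise to double bonds and C5-C1 and C6-C7 drop to single bonds. The reacting atoms form a ring of six atoms, in a boat. The varied group sits directly on C3, an end of the breaking bond.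

B: What would one expect from the structures alone?

A: The forecaster reasoned that C3 would take on partial positive, allyl-cation-like character at the transition state. It reasoned that anything stabilising that charge should lower the barrier. The ethoxy oxygen should pass a lone pair straight into C3. The forecaster thought that stabilisation of the acetal reactant would eat back part of that gain. The 2-pyridyl ring should help C3 by conjugation, and the forecaster judged that help weaker because the nitrogen leaves the ring electron-poor. The forecaster expected the ethoxy member to have the lower barrier, and it guessed the size of the gap.

B: And the calculation?

A: Unless something else is named, an energy here is an electronic energy at ωB97M-V/def2-TZVP on geometries from B3LYP-D3(BJ)/def2-SVP in the gas phase and a barrier is counted from the reactant at its lowest located minimum. As to which member, the blind forecast that the ethoxy member would have the lower barrier holds: the barrier in electronic energy above the reactant at its lowest located minimum at ωB97M-V/def2-TZVP//B3LYP-D3(BJ)/def2-SVP in the gas phase for the 2-pyridyl member, 24.7 kcal/mol, is higher than that for the ethoxy member, 21.8 kcal/mol. The blind forecast of 2.5 kcal/mol for the gap by which the ethoxy member would lie below the other, both barriers taken in electronic energy above the reactant at its lowest located minimum at ωB97M-V/def2-TZVP//B3LYP-D3(BJ)/def2-SVP in the gas phase, came out 0.4 kcal/mol too small, which counts as a hit.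

B: What is the difference between the members?

A: The barrier in electronic energy above the reactant at its lowest located minimum at ωB97M-V/def2-TZVP//B3LYP-D3(BJ)/def2-SVP in the gas phase of the ethoxy member lies 2.9 kcal/mol below that of the 2-pyridyl member.

B: And with the method that gave the geometries?

A: There, the barrier in electronic energy above the reactant at its lowest located minimum at B3LYP-D3(BJ)/def2-SVP in the gas phase for the ethoxy member, 14.8 kcal/mol, is lower than that for the 2-pyridyl member, 17.4 kcal/mol.

B: Now the transition states, beginning with the bond at C3.

A: For these, the bond orders are of Wiberg's kind, in the IAO basis and the charges are IAO charges, at B3LYP-D3(BJ)/def2-SVP. The share of its change in bond order that O8-C3 has made at the transition state of the ethoxy member, 56%, is larger than that at the transition state of the 2-pyridyl member, 48%.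

B: And the bond that forms?

A: The two members are about the same in the share of its change in bond order that C5-C7 has made and the charge on C7, all at the transition state. Within each member, at the transition state of the 2-pyridyl member, O8-C3 is further along than C5-C7, and O8-C3 is further along than C5-C7 at the transition state of the ethoxy member. On position along the path, the transition state is early in both members.

B: Where does the step end?

A: At the product end, the reaction energy in electronic energy between the reactant and the product, each at its lowest located minimum at ωB97M-V/def2-TZVP//B3LYP-D3(BJ)/def2-SVP in the gas phase for the 2-pyridyl member, -38.5 kcal/mol, is lower than that for the ethoxy member, -35.7 kcal/mol.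

B: What charges sit on the reacting atoms?

A: Three atoms deserve a look. The charge on C3 at the transition state of the ethoxy member, 0.22 e, is more positive than that at the transition state of the 2-pyridyl member, 0.02 e. The charge on C5 at the transition state of the ethoxy member, -0.41 e, is more negative than that at the transition state of the 2-pyridyl member, -0.38 e. The charge on O8 at the transition state of the ethoxy member, -0.51 e, is more negative than that at the transition state of the 2-pyridyl member, -0.46 e.

B: Does the charge on O8 go along with the barrier here?

A: In this pair the lower barrier in electronic energy above the reactant at its lowest located minimum at ωB97M-V/def2-TZVP//B3LYP-D3(BJ)/def2-SVP in the gas phase goes with the more negative charge on O8 at the transition state.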